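Which bonds have to be made and broken in the step `CO[B:9](OC)[CH2:2][CH:5]=[CH2:6].C[CH:7]=[O:8]>>CO[B:9](OC)[O:8][C@H:7](C)[CH2:6][CH:5]=[CH2:2]`? As drawn, from left to right, this step is an allylboration of an aldehyde. C6-C7 and B9-O8 have to be made, and C2-B9 has to be broken. In the boron compound, B9 carries two methoxy groups and a three-carbon chain attached through C2. This C2 is a methylene carbon joined to C5, and C5 is double-bonded to the terminal methylene carbon C6. The aldehyde has two carbons: C7 bears a methyl group and a hydrogen and is double-bonded to O8. C5-C2 rises to a double bond, C6-C5 drops to a single bond, and O8-C7 drops to a single bond. At the saddle point the reacting atoms form a ring of six atoms, in a boat form. In the product, B9 bears O8 and the two methoxy groups, C7 is a stereocentre bearing O8, C6, the methyl group and a hydrogen, and C2 is now the methylene end of the carbon-carbon double bond. In this class two molecules meet at the saddle point; its barriers here are measured from the separated molecules, at B3LYP-D3(BJ)/def2-SVP, gas phase, on that level's own geometries and harmonic frequencies. A barrier with zero-point energy is the electronic barrier plus the change in the energy that vibrations retain at absolute zero. With zero-point energy the barrier of this step reads 8.0 kcal/mol, in electronic energy 6.1 kcal/mol: they differ by the correction, +1.9 kcal/mol. In the 56 steps counted for this class the median correction is +1.9 kcal/mol, four in five from +1.4 kcal/mol to +2.4 kcal/mol; this step's correction lies inside that range. With 1.9 kcal/mol added, the electronic barrier met the barrier with zero-point energy within 0.5 kcal/mol in at least four of five counted steps; the same serves for a further step of the class. 6.1 kcal/mol plus 1.9 kcal/mol makes 8.0 kcal/mol; computed: 8.0 kcal/mol; the gap, 0.0 kcal/mol, lies inside the margin.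

How often such an estimate holds was counted on some computed cases of the class; for further cases it may hold less often.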